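`O=[C:7]=[CH:4]Cl.COc1ccccc1[CH:1]=[O:9]`

In both reactions the same aldehyde, `COc1ccccc1[CH:1]=[O:9]`, meets a ketene, and the same bonds change: C4-C1 forms, C7-O9 forms, and C4-C7 and C1-O9 each drop to a single bond. The drawn product in each case holds a four-membered ring of three carbons and one oxygen. One thing differs, the halogen on C4: chlorine in `O=[C:7]=[CH:4]Cl`, bromine in `O=[C:7]=[CH:4]Br`. C4 is itself a reacting atom, one that gains a bond to C1. The change therefore stands on the reacting centre and on nothing further off.

What has to be known? How high is each barrier? How long is the new bond at C4 in each transition state? Does C7-O9, which starts on the atom next to C4, differ between the two? Where does each reaction end?

First the convention: barriers are counted from the separated molecules; unless something else is named they are given in electronic energy, in the gas phase, at ωB97M-V/def2-TZVP//B3LYP-D3(BJ)/def2-SVP. With that fixed, the first question has its answer: going from the bromo member to the chloro member lowers the barrier in electronic energy above the separated molecules at ωB97M-V/def2-TZVP//B3LYP-D3(BJ)/def2-SVP in the gas phase by 1.5 kcal/mol, from 17.9 kcal/mol to 16.4 kcal/mol.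

A pair of barriers says nothing yet about the structures at the saddle point, and those need inspecting one bond at a time. The halogen stands on C4. The bond to ask about next is C4-C1. The calculation has C4-C1 measuring 2.54 Å at the transition state of the chloro member, beside C4-C1 measuring 2.51 Å at the transition state of the bromo member.

And C7-O9, along with the overall progress of the two forming bonds? Here a term needs defining: by bond order is meant the Wiberg bond order in the IAO basis, at B3LYP-D3(BJ)/def2-SVP. On these measures, the two members are about the same in the C7-O9 distance, the mean share of their change in bond order that the two forming bonds have made and the synchronicity, all at the transition state.

Within each transition state, which of the two new bonds has come further? C7-O9 is further along than C4-C1 at the transition state of the chloro member, and C7-O9 is further along than C4-C1 at the transition state of the bromo member. How far along the path does the saddle point sit? In the calculation, the transition state is early in both members.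

Now the end of the step. With the ring closed, the reaction energy in electronic energy between the separate, relaxed molecules of the two sides at ωB97M-V/def2-TZVP//B3LYP-D3(BJ)/def2-SVP in the gas phase for the chloro member, -37.0 kcal/mol, is lower than that for the bromo member, -35.6 kcal/mol.

One check remains: how does the pair look when the energies are taken with the method that produced the geometries? There, the barrier in electronic energy above the separated molecules at B3LYP-D3(BJ)/def2-SVP in the gas phase for the bromo member, 11.8 kcal/mol, is higher than that for the chloro member, 10.3 kcal/mol.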